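`C[Si:1](C)(C)[C:4](c1ccc(C#N)cc1)=[O:5]`

Si1-O5 and Si1-C4 are the two bonds to find in this reaction: `C[Si:1](C)(C)[C:4](c1ccc(C#N)cc1)=[O:5]>>C[Si:1](C)(C)[O:5][C:4]c1ccc(C#N)cc1`. As drawn, from left to right, this step is a 1,2-shift of silicon from carbon to oxygen in an acylsilane. What is the molecule on the left? It is that acylsilane: C4 is a carbonyl carbon, double-bonded to O5, and it carries a trimethylsilyl group through Si1 on one side and a benzene ring on the other, with a cyano group para to C4 on that ring. Which bond is new on the right? Si1-O5 forms, and you now find the trimethylsilyl group on O5. Which bond is gone? Si1-C4 breaks. And what becomes of the link between C4 and O5? C4-O5 drops to a single bond. Look at O5: on the left it is a terminal atom, and on the right it bridges Si1 and C4. Si1 counts four bonds on both sides, with C4 as its partner on the left and O5 as its partner on the right. Now count the bonds at C4 on the right, and you find two. No hydrogen stands on that atom, and no formal charge is drawn. What is the molecule on the right, then? It is a neutral carbene, with C4 as its carbene carbon and the silicon-bearing O5 attached to it.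

Energies, geometries and harmonic frequencies alike come from B3LYP-D3(BJ)/def2-SVP, gas phase; for both reaction energies the reactant side's energy is taken off the product side's: a difference between the reactant and the product, each at its lowest located minimum; throughout this class one molecule becomes another; free energies are for ideal gases at 298.15 K, each species at 1 atm. This step's reaction energy is 28.1 kcal/mol in electronic energy and 26.6 kcal/mol in free energy: a correction of -1.5 kcal/mol. By itself the entropy term is -0.7 kcal/mol: no molecule is gained or lost, so little free motion is traded for vibration or back; the rest of the correction, -0.8 kcal/mol, is zero-point energy and thermal enthalpy. Leaving the class aside and counting all 14,077 computed steps in which one molecule becomes another, none larger than 26 non-hydrogen atoms, the middle one of the corrections is 0.0 kcal/mol; four in five stay between -1.7 kcal/mol and +2.8 kcal/mol; so a step of no known class is estimated by its electronic reaction energy unchanged, with 2.8 kcal/mol as the margin. Within the class, over 105 counted steps, the correction has its median at -0.8 kcal/mol; -1.5 kcal/mol to -0.1 kcal/mol holds four of five; this step's own correction lies at the lower end of that range. The reaction energy in free energy of a further step of this class is estimated by its electronic reaction energy less 0.8 kcal/mol, the margin being 0.7 kcal/mol (how far that range reaches from its median); a margin here is on the correction alone, not on the reaction energy's own accuracy. Here the rule by the count of molecules leaves 28.1 kcal/mol as it stands, and the calculation gives 26.6 kcal/mol: a gap of 1.5 kcal/mol, inside that rule's margin of 2.8 kcal/mol. The class's rule yields 28.1 kcal/mol less 0.8 kcal/mol, that is 27.3 kcal/mol, and leaves 0.7 kcal/mol to the computed 26.6 kcal/mol: inside the class's margin of 0.7 kcal/mol; of the two the class's rule lands nearer.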